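How close does a forecast made from the structures alone come to the calculation for this ring closure?

Let us begin with what the forecaster could see: the drawn step and the bonds that change in it. It could see no energy, no length and no bond order of the calculation.

The step as drawn is `Clc1ccc([N:8]=[N+:6]=[N-:9])cc1.C[C:3]([N+](=O)[O-])=[CH2:4]>>C[C@:3]1([N+](=O)[O-])[N:8](c2ccc(Cl)cc2)[N:6]=[N:9][CH2:4]1`.

As drawn, from left to right, this step is a 1,3-dipolar cycloaddition of an azide to an alkene.

Partner A is `[N-:9]=[N+:6]=[N:8]c1ccc(Cl)cc1`, which bears N6, N8 and N9, and partner B is `[CH2:4]=[C:3](C)[N+](=O)[O-]`, which bears C3 and C4.

Now read the drawing. N8 bears the chlorophenyl ring and N9 is the terminal nitrogen. C3 carries the nitro and methyl groups, and C4 is a methylene end. The new bonds are N8-C3 and N9-C4, so a ring of five atoms closes.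

From these structures the forecaster began with the electrons. The forecaster reasoned that the nitro group on C3 would make the alkene poor in electrons and would put the largest empty-orbital coefficient on C4. It mistakenly reasoned that the filled orbital of the azide should be largest on N9, since N8 would share its density with the chlorophenyl ring; in an azide that orbital is in fact larger on the substituted nitrogen, here N8. The forecaster concluded that N9 and C4 should make the main contact, and it expected N8-C3 to stay markedly longer than N9-C4 at the transition state. The forecaster reasoned that the nitro group would lower the empty orbital of the alkene, and it judged that the gap should be moderate. From there it guessed one figure for the barrier above the complex of the two partners. The forecaster pictured both forming bonds still beyond their final lengths, and it expected a central transition state.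

Now we turn to the calculation, and to the geometry of the saddle point. The optimised structure has N9-C4 at 1.98 Å at the transition state.

The forecast of 2.15 Å for N9-C4 came out 0.17 Å too long.

The other forming bond stands at N8-C3 at 2.22 Å.

The forecast of 2.45 Å for N8-C3 came out 0.23 Å too long.

The finished ring has N8-C3 at 1.45 Å at the product end of the path and N9-C4 at 1.47 Å.

Lengths are one measure of a bond, and bond order is another: the charges are IAO charges and the bond orders are of Wiberg's kind, in the IAO basis, at B3LYP-D3(BJ)/def2-SVP. The saddle point carries N9-C4 with a bond order of 0.46 at the transition state and N8-C3 with a bond order of 0.27. The same structure shows N8-N6 with a bond order of 1.39, N9-N6 with a bond order of 2.07 and C3-C4 with a bond order of 1.44.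

How far have the new bonds come? N9-C4 has covered 45% of the way to its product bond order, and N8-C3 has covered 27% of the way to its product bond order. The two forming bonds have made 36% of their change in bond order on average, with a synchronicity of 0.75 at the transition state.

The blind forecast that the transition state would be central does not hold: this is an early transition state.

At the transition state, N9-C4 is further along than N8-C3, and the path has a single stage.

The frontier orbitals come next. The gap from the HOMO of partner B to the LUMO of partner A at B3LYP-D3(BJ)/def2-SVP, 6.7 eV, is larger than the gap from the HOMO of partner A to the LUMO of partner B at B3LYP-D3(BJ)/def2-SVP, 3.9 eV.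

What remains is the energy, and we need its convention before any figure: energies are given in electronic energy with zero-point energy at B3LYP-D3(BJ)/def2-TZVP//B3LYP-D3(BJ)/def2-SVP in the gas phase, unless something else is named, and a barrier is counted from the complex of the two partners. Taking the saddle point apart into its two distorted molecules helps here. Split in that way, the 23.3 kcal/mol of electronic energy to distort partner A, the 9.3 kcal/mol of electronic energy to distort partner B and the electronic interaction energy of -22.1 kcal/mol between them add up to the barrier of 10.5 kcal/mol in electronic energy above the separated molecules at B3LYP-D3(BJ)/def2-SVP in the gas phase.

Between the ends of the path, the calculation has a reaction energy in electronic energy with zero-point energy between the minima at the two ends of the path at B3LYP-D3(BJ)/def2-TZVP//B3LYP-D3(BJ)/def2-SVP in the gas phase that comes to -9.9 kcal/mol.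

Last comes the height of the step itself, a barrier in electronic energy with zero-point energy above the complex of the two partners at B3LYP-D3(BJ)/def2-TZVP//B3LYP-D3(BJ)/def2-SVP in the gas phase that comes to 20.8 kcal/mol.

The blind forecast of 17.0 kcal/mol for the barrier in electronic energy with zero-point energy above the complex of the two partners at B3LYP-D3(BJ)/def2-TZVP//B3LYP-D3(BJ)/def2-SVP in the gas phase came out 3.8 kcal/mol too low. For steps of this kind the more reliable ωB97M-V/def2-TZVP puts the reaction energy about 11 kcal/mol lower than B3LYP-D3(BJ)/def2-TZVP does, which would make it about -21 kcal/mol with zero-point energy for this step.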